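In the alkyne `CC(=O)OC[C:7]#[C:1]C`, each carbon of the triple bond holds one substituent and no hydrogen: C1 carries a methyl group, and C7 carries a methylene group whose oxygen belongs to an acetate ester. The partner `[N-:3]=[N+:9]=[O:2]` is nitrous oxide, a chain of three atoms in which the central N9 bears a positive formal charge and is double-bonded to both ends, the negatively charged N3 and the uncharged O2. The step as drawn is `[N-:3]=[N+:9]=[O:2].CC(=O)OC[C:7]#[C:1]C>>CC(=O)OC[c:7]1[n:3][n:9][o:2][c:1]1C`. As drawn, from left to right, this step is a 1,3-dipolar cycloaddition of nitrous oxide to an alkyne.

The product `CC(=O)OC[c:7]1[n:3][n:9][o:2][c:1]1C` is a single neutral molecule containing a five-membered ring, which runs C7, N3, N9, O2, C1 and back to C7. Two bonds are new on the product side. O2-C1 joins the oxygen end of the chain to the carbon with the methyl group, and N3-C7 joins the nitrogen end to the carbon with the methylene group. No bond is gone on the product side. The triple bond C1-C7 and the double bonds O2-N9 and N9-N3 of the reactants are drawn in the product as bonds of the ring, and the formal charges on N3 and N9 are absent there.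

The energies are electronic, in the gas phase; each reaction energy is taken between the separate, relaxed molecules of the two sides; the geometries come from B3LYP-D3(BJ)/def2-SVP and stay the same at both levels. The reaction energy of this step is -43.5 kcal/mol at B3LYP/def2-SVP, -48.8 kcal/mol at B3LYP-D3(BJ)/def2-SVP; that is a shift of -5.3 kcal/mol. In this class, with 119 steps counted, the shift has a median of -4.3 kcal/mol, eight of ten from -6.0 kcal/mol to -3.9 kcal/mol; this step, one of those counted, lies inside that span. For a further step in this class, the estimate of the reaction energy at B3LYP-D3(BJ)/def2-SVP is the value at B3LYP/def2-SVP less 4.3 kcal/mol, with a margin of 1.7 kcal/mol, as far as that span reaches from the median; the margin is on the shift between the two levels alone, not on how accurate either level is. Worked on this step, -43.5 kcal/mol less 4.3 kcal/mol makes -47.8 kcal/mol, where B3LYP-D3(BJ)/def2-SVP gives -48.8 kcal/mol; the difference, 1.0 kcal/mol, is inside the margin; if the 4.3 kcal/mol is left out, the gap comes to 5.3 kcal/mol.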